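A: Start at the reactant end of the path, with the step as drawn: `CC(=O)OC[C:3]1=[N:8][C@H:9](C)[CH2:7]1>>CC(=O)OC[C:3](/[N:8]=[CH:9]\C)=[CH2:7]`. The reactant holds a four-membered ring. C3, N8, C9 and C7 make up that ring, with the double bond between C3 and N8.

B: What hangs on the ring?

A: C3 carries a methylene arm that ends in the acetate ester, and C9 carries a methyl group and one hydrogen. C7 is the ring methylene. The ester arm is drawn alike on both sides of the arrow.

B: Name the step, then.

A: The step drawn here, read from left to right, is a four-electron ring opening of a 1-azetine.

B: Which bonds does the drawing ask to change?

A: One bond breaks: C7-C9, and with it the ring is lost. C7-C3 rises to a double bond. N8-C9 rises to a double bond. C3-N8 drops to a single bond. Read across the arrow, C7 ends as a terminal methylene on C3, and N8 links C3 to C9, which keeps its methyl group and its hydrogen.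

B: Which of them do we watch?

A: C7-C9, the bond that breaks.

B: Then the open points are these. Where does the saddle point lie, how high does it stand, and how far has C7-C9 stretched there? And what are the numbers counted from?

A: The setting, unless another is named: electronic energy, B3LYP-D3(BJ)/def2-SVP, the gas phase, with a barrier measured from the minimum at the reactant end of the path. The bond orders are of Wiberg's kind, in the IAO basis. Along the path the bonds change in one stage.

B: Where does the transition state lie?

A: The transition state is reached at 40% of the stretch of the path in which the bonds change.

B: What does C7-C9 look like at that point?

A: At 40% of the stretch of the path in which the bonds change, the electronic energy at B3LYP-D3(BJ)/def2-SVP in the gas phase is 36.1 kcal/mol above the minimum at the reactant end of the path, with C7-C9 at 2.16 Å (bond order 0.54).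

B: How high is the barrier?

A: The calculation finds a barrier that comes to 36.1 kcal/mol above the minimum at the reactant end of the path, in electronic energy at B3LYP-D3(BJ)/def2-SVP in the gas phase. Beside it stands a barrier that comes to 40.0 kcal/mol above the minimum at the reactant end of the path, in electronic energy at ωB97M-V/def2-TZVP//B3LYP-D3(BJ)/def2-SVP in the gas phase.

B: How far has the bond change come at the transition state?

A: Judged by how far the bond change has come at the transition state, 46% (under 40% early, over 60% late), the transition state is central; the per cent of the stretch says where it lies on the way, which is another measure.

B: At what place on the path does C7-C9 reach half of its change?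

A: C7-C9 reaches half of its change at 42% of the stretch of the path in which the bonds change.

B: Past the saddle point, where does C7-C9 stand?

A: At 77% of the stretch of the path in which the bonds change, the electronic energy at B3LYP-D3(BJ)/def2-SVP in the gas phase is 16.6 kcal/mol above the minimum at the reactant end of the path, with C7-C9 at 2.51 Å (bond order 0.13). The point at 77% of that stretch is not the path's end: its energy stands 22.4 kcal/mol above the minimum at the product end of the path. The step carries a -5.8 kcal/mol reaction energy between the minima at the two ends of the path, in electronic energy at B3LYP-D3(BJ)/def2-SVP in the gas phase.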